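Bonds to make and break in `CO[C@@H:9]([CH:6]=[CH2:1])[O:5][C:3]#[N:7]>>CO/[CH:9]=[CH:6]\[CH2:1][N:7]=[C:3]=[O:5]`: N7-C1 has to form and O5-C9 has to break. The step drawn here, read from left to right, is a [3,3]-sigmatropic rearrangement of an allylic cyanate or thiocyanate to an isocyanate or isothiocyanate. The reactant is an open chain of six reacting atoms, in the order N7, C3, O5, C9, C6, C1, and a methoxy group on C9 is the one group other than hydrogen outside that chain. Going along it: N7 is the terminal nitrogen of the cyano group, triple-bonded to C3. C3 is bonded to O5, and O5 links the cyano group to C9. C9 is a stereocentre, drawn with one defined configuration; it bears a hydrogen, the methoxy oxygen, O5 and C6. C6 bears one hydrogen and has a double bond to C1, the methylene end of the alkene. So the new bond joins the two ends of the chain, and the break falls at its centre. Four bonds change order as drawn: C3-O5 rises to a double bond, N7-C3 drops to a double bond, C6-C1 drops to a single bond, and C9-C6 rises to a double bond. At the saddle point the reacting atoms form a ring of six atoms. In the product, the new N7-C1 bond ties the isocyanate group to the methylene C1, and O5 is now the terminal oxygen on C3. C9 keeps its hydrogen and its methoxy group and is no longer a stereocentre. The new C9-C6 double bond is drawn with the methoxy group and C1 on the same side. The geometries come from B3LYP-D3(BJ)/def2-SVP; the barriers, electronic energies in the gas phase, count from the reactant at its lowest located minimum. At B3LYP-D3(BJ)/def2-SVP this step's barrier is 8.9 kcal/mol, at ωB97M-V/def2-TZVP 13.8 kcal/mol: a move by +4.9 kcal/mol. For that change the class's median is +5.1 kcal/mol over 165 steps computed alike; eight of ten lie between +4.1 kcal/mol and +6.9 kcal/mol; this step lies inside that span. In eight of ten or more of these steps the class's median, added to the barrier at B3LYP-D3(BJ)/def2-SVP, gave the barrier at ωB97M-V/def2-TZVP to within 1.8 kcal/mol: on a next step of the class computed alike allow for that much. Held against this step: the sum, 14.0 kcal/mol, lies 0.2 kcal/mol from the barrier at ωB97M-V/def2-TZVP, 13.8 kcal/mol: inside the allowance.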